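In `C[C:3]#[N+:1][O-:9].CCO[C:5]#[CH:4]>>CCO[c:5]1[c:3](C)[n:1][o:9][cH:4]1` a methyl group sits on C3 and an ethoxy group on C5, and C4 carries a hydrogen. C3 is bonded to N1 and N1 to O9, so this chain has carbon at one end and oxygen at the other.

Which atoms join up? Two bonds form, C3-C5 and O9-C4. The product is a five-membered ring of C3, N1, O9, C4 and C5. The methyl group stays on C3 and the ethoxy group stays on C5, so the two groups end up on neighbouring ring atoms, and the hydrogen on C4 stands beside O9.

As drawn, from left to right, this step is a 1,3-dipolar cycloaddition of a nitrile oxide to an alkyne.

What lies between the two sides? At the saddle point the reacting atoms form a ring of five atoms. The saddle point and the minima on both sides were optimised at B3LYP-D3(BJ)/def2-SVP, and every other level in this text is a single point on those structures.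

How high is the saddle point, and how much energy does the step release? Unless the sentence names something else, read every energy as electronic energy at B3LYP-D3(BJ)/def2-SVP in the gas phase and every barrier as measured from the separated molecules. The calculation places this step at a barrier of 11.5 kcal/mol above the separated molecules, in electronic energy at B3LYP-D3(BJ)/def2-SVP in the gas phase. For the step as a whole it finds a reaction energy of -83.9 kcal/mol between the separate, relaxed molecules of the two sides, in electronic energy at B3LYP-D3(BJ)/def2-SVP in the gas phase.

How far do these numbers differ from level to level? Begin with B3LYP/def2-SVP, which shares its basis set with the optimisation level. On those geometries the step comes out with a barrier of 16.6 kcal/mol above the separated molecules, in electronic energy at B3LYP/def2-SVP//B3LYP-D3(BJ)/def2-SVP in the gas phase. The two sides stand at a reaction energy of -79.2 kcal/mol between the separate, relaxed molecules of the two sides, in electronic energy at B3LYP/def2-SVP//B3LYP-D3(BJ)/def2-SVP in the gas phase. In electronic energy in the gas phase, the change from B3LYP-D3(BJ)/def2-SVP to B3LYP/def2-SVP//B3LYP-D3(BJ)/def2-SVP raises the barrier, counted from the separated molecules, by 5.1 kcal/mol.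

What happens with another basis set on that same name of functional, B3LYP/6-31G(d)? Here the step has a barrier of 14.9 kcal/mol above the separated molecules, in electronic energy at B3LYP/6-31G(d)//B3LYP-D3(BJ)/def2-SVP in the gas phase. Its two sides stand at a reaction energy of -83.5 kcal/mol between the separate, relaxed molecules of the two sides, in electronic energy at B3LYP/6-31G(d)//B3LYP-D3(BJ)/def2-SVP in the gas phase. In electronic energy in the gas phase, the change from B3LYP-D3(BJ)/def2-SVP to B3LYP/6-31G(d)//B3LYP-D3(BJ)/def2-SVP raises the barrier, counted from the separated molecules, by 3.4 kcal/mol.

And B3LYP-D3(BJ)/def2-TZVP, where the basis set alone differs from the optimisation level? The saddle point now comes out with a barrier of 14.4 kcal/mol above the separated molecules, in electronic energy at B3LYP-D3(BJ)/def2-TZVP//B3LYP-D3(BJ)/def2-SVP in the gas phase. The step overall has a reaction energy of -78.4 kcal/mol between the separate, relaxed molecules of the two sides, in electronic energy at B3LYP-D3(BJ)/def2-TZVP//B3LYP-D3(BJ)/def2-SVP in the gas phase. In electronic energy in the gas phase, the change from B3LYP-D3(BJ)/def2-SVP to B3LYP-D3(BJ)/def2-TZVP//B3LYP-D3(BJ)/def2-SVP raises the barrier, counted from the separated molecules, by 2.9 kcal/mol.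

Two levels remain, and both use that same basis set. What does ωB97M-V/def2-TZVP give? On the same geometries the step has a barrier of 15.9 kcal/mol above the separated molecules, in electronic energy at ωB97M-V/def2-TZVP//B3LYP-D3(BJ)/def2-SVP in the gas phase. Between the two sides it finds a reaction energy of -87.0 kcal/mol between the separate, relaxed molecules of the two sides, in electronic energy at ωB97M-V/def2-TZVP//B3LYP-D3(BJ)/def2-SVP in the gas phase. In electronic energy in the gas phase, the change from B3LYP-D3(BJ)/def2-SVP to ωB97M-V/def2-TZVP//B3LYP-D3(BJ)/def2-SVP raises the barrier, counted from the separated molecules, by 4.4 kcal/mol.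

What, finally, does ωB97X-D/def2-TZVP give? The saddle point here carries a barrier of 18.4 kcal/mol above the separated molecules, in electronic energy at ωB97X-D/def2-TZVP//B3LYP-D3(BJ)/def2-SVP in the gas phase. The step as a whole has a reaction energy of -84.0 kcal/mol between the separate, relaxed molecules of the two sides, in electronic energy at ωB97X-D/def2-TZVP//B3LYP-D3(BJ)/def2-SVP in the gas phase. In electronic energy in the gas phase, the change from B3LYP-D3(BJ)/def2-SVP to ωB97X-D/def2-TZVP//B3LYP-D3(BJ)/def2-SVP raises the barrier, counted from the separated molecules, by 6.9 kcal/mol.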